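Start with what the forecaster could see, and you should see it too. The reactant is `C1O[C@H]2[C@H]3O[C@@H]1[C@H]32`, a compact cage of fused rings with two ether oxygens. Look at the labelled reaction: `O1[C@H]2[C@@H]3[C@H]2[O:6][CH2:3][C@H]13>>O1[C@H]2[C@@H]3[C@H]2[O+:6]=[C-:3][C@H]13.[H][H]`. C3 is a methylene carbon, bonded to the ring oxygen O6 and carrying the two hydrogens H3a and H3b. What has to happen? C3-H3a breaks, C3-H3b breaks, and H3a-H3b forms, so a hydrogen molecule leaves from a single carbon. Apart from the C3-O6 unit, the rest of the skeleton is drawn the same on both sides. In the product `[C-:3]1=[O+:6][C@H]2[C@H]3O[C@@H]1[C@H]32` the carbon stands without hydrogens, and C3-O6 rises to a double bond, with a formal positive charge on O6 and a negative one on C3. The three reacting atoms, C3, H3a and H3b, make up a ring of three at the transition state.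

How did the forecaster reason from there? It took the step for a very demanding loss of dihydrogen from a saturated carbon, and it thought of simple ether and alcohol carbons that give up their two hydrogens in the same way. It expected this substrate to behave like those prototypes, with the oxygen lone pair supporting the divalent carbon, and it expected no relief from the cage; hence a very high barrier. It also expected the products to lie a long way above the reactant, and from that it reasoned that the transition state should be late, with both bonds from carbon to hydrogen substantially stretched. Would the two hydrogens be equivalent? The forecaster thought they would differ, one leaving ahead of the other, and it assigned H3b the greater distance from the carbon.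

Now turn to the calculation, done at B3LYP-D3(BJ)/def2-SVP in the gas phase. What does the saddle point look like? This level gives H3a-H3b at 0.96 Å and C3-H3a at 1.87 Å and C3-H3b at 1.28 Å at the transition state. For reference, the starting geometry has C3-H3a measuring 1.11 Å at the reactant end of the path and C3-H3b measuring 1.10 Å. As for the bond orders, the Wiberg bond order (IAO basis) of C3-H3b at the transition state, 0.54, is larger than that of C3-H3a, 0.42. You can also ask how the three changes are spread: the calculation gives a mean progress of 47% over the three forming and breaking bonds (by Wiberg bond order) at the transition state, along with a synchronicity of 0.90 at the transition state. And the path runs in one stage.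

What of the energy? This level gives a barrier of 85.5 kcal/mol in electronic energy above the minimum at the reactant end of the path, and a reaction energy of 76.4 kcal/mol in electronic energy.

Now take the guesses one at a time. On the energy: the forecast of 88.0 kcal/mol for the barrier in electronic energy came out 2.5 kcal/mol too high. On the character of the saddle point: the blind forecast that the transition state would be late does not hold: this is a central transition state. On the bond to H3a: the blind forecast of 1.45 Å for C3-H3a at the transition state came out 0.42 Å too short. On the bond to H3b: the forecast of 1.65 Å for C3-H3b came out 0.37 Å too long.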